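Let us begin at the reactant end of the path, where you have the two partners side by side and every bond stands as drawn on the left of this scheme: `Fc1ccccc1[NH2+:8][BH3-:9].C[C:7](C(F)(F)F)=[O:5]>>Fc1ccccc1[NH:8][BH2:9].C[C@H:7](C(F)(F)F)[OH:5]`. As drawn, from left to right, this step is a transfer of two hydrogens from an amine borane to a carbonyl group.

Read the left partner atom by atom. N8 carries H8, a second hydrogen and a benzene ring, and the ring has a fluorine on the carbon next to the one bonded to N8. B9 is bonded to N8 and carries H9 and two other hydrogens. Formally, N8 has a plus charge and B9 a minus charge. Now the right partner: C7 is double-bonded to O5 and carries a methyl group and the trifluoromethyl group.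

Set that against the right side of the scheme, and you can see what has to change. H8 moves from N8 to O5, and H9 moves from B9 to C7. Two bonds form, H8-O5 and H9-C7. Two break, H8-N8 and B9-H9. C7-O5 drops to a single bond. N8 and B9 stay bonded to each other, and that partner ends up with one hydrogen on N8 and two on B9.

Throughout, energies are given in electronic energy at B3LYP-D3(BJ)/def2-SVP in the gas phase, unless something else is named, and a barrier is counted from the complex of the two partners. Also, the bond orders are of Wiberg's kind, in the IAO basis.

Now watch H8, sitting on N8, and H9, sitting on B9. 1% into the stretch of the path in which the bonds change, the electronic energy at B3LYP-D3(BJ)/def2-SVP in the gas phase stands at 3.0 kcal/mol above the complex of the two partners; H8-O5 is 1.77 Å long (bond order 0.07), H9-C7 is 2.08 Å long (0.06), H8-N8 is 1.03 Å long (0.81), B9-H9 is 1.23 Å long (0.89).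

Where does the transition state lie? The transition state lies at 31% of the stretch of the path in which the bonds change. How high does the path go there? The climb comes out as a barrier of 6.0 kcal/mol in electronic energy above the complex of the two partners at B3LYP-D3(BJ)/def2-SVP in the gas phase. Beside it stands a barrier of 10.4 kcal/mol in electronic energy above the complex of the two partners at ωB97M-V/def2-TZVP//B3LYP-D3(BJ)/def2-SVP in the gas phase. How far have H8-O5, H9-C7, H8-N8 and B9-H9 come at that point? The four forming and breaking bonds have made 32% of their change in bond order at the transition state, on average: by that measure (under 40% early, over 60% late) it is early; where it lies on the way, in per cent of the stretch, is another measure. And how do B9-H9 and H8-N8 compare there? At the transition state, B9-H9 is further along than H8-N8.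

Next, do the two bonds on H8 change together or one after the other? Along the path H8-O5 and H8-N8 change together. And the two bonds on H9, where do they reach the middle of their change? H9-C7 reaches half of its change at 34% of the stretch of the path in which the bonds change, and B9-H9 reaches half of its change at 33% of that stretch. The path runs in one stage.

Now go on along the path and read H8-O5 and H9-C7, then H8-N8 and B9-H9. 75% into the stretch of the path in which the bonds change, the electronic energy at B3LYP-D3(BJ)/def2-SVP in the gas phase stands at 14.5 kcal/mol below the complex of the two partners; H8-O5 is 0.98 Å long (bond order 0.78), H9-C7 is 1.11 Å long (0.85), H8-N8 is 1.86 Å long (0.09), B9-H9 is 1.84 Å long (0.08). At 75% of that stretch the path is not yet at its end: the energy there lies 11.5 kcal/mol above the minimum at the product end of the path. The calculation gives a reaction energy in electronic energy between the minima at the two ends of the path at B3LYP-D3(BJ)/def2-SVP in the gas phase that comes to -26.0 kcal/mol.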